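`O=[C:3]1[CH:2]=[C:7](Br)[CH2:6]1`

A carbonyl oxygen sits on C3 and a bromine on C7, and these two carbons stand across the ring from each other. C2 lies between them on one side and carries one hydrogen; C6 lies between them on the other and carries two. The step as drawn is `O=[C:3]1[CH:2]=[C:7](Br)[CH2:6]1>>O=[C:3]=[CH:2][C:7](Br)=[CH2:6]`. The step drawn here, read from left to right, is an electrocyclic ring opening of a cyclobutenone to a vinylketene. The reactant `O=[C:3]1[CH:2]=[C:7](Br)[CH2:6]1` is a four-membered ring of carbons, with its carbon-carbon double bond between C2 and C7. The product `[CH2:6]=[C:7](Br)[CH:2]=[C:3]=O` is an open chain of the same four carbons, in the order C3, C2, C7, C6. C3-C6 breaks, which parts the carbonyl carbon from the methylene carbon. C3-C2 rises to a double bond. C3 then carries two double bonds, one to oxygen and one to C2. C7-C6 rises to a double bond, which leaves a methylene end at C6. C2-C7 drops to a single bond. No structure was relaxed in a solvent model: each such model acts on the gas-phase geometries as they are; every barrier here is an electronic energy at B3LYP-D3(BJ)/def2-SVP; barriers are heights above the reactant at its lowest located minimum. For this step a barrier of 23.2 kcal/mol in the gas phase stands beside one of 24.1 kcal/mol in a conductor-like polarizable continuum model of toluene: a change of +0.9 kcal/mol. Across the 919 steps counted in this class, eight of ten shifts lie from +0.3 kcal/mol to +1.1 kcal/mol, around a median of +0.8 kcal/mol; this step belongs to those counted and lies within that span. For a further step that belongs to this class, add 0.8 kcal/mol to the value in the gas phase, and the result estimates that step's barrier in the conductor-like model of toluene, the margin being 0.5 kcal/mol (so far does the span reach from its median); no error of a continuum model is in that margin, only the spread of the shift; the margin of this class is larger than half of its median shift (0.5 kcal/mol against 0.8 kcal/mol): in eight of ten counted steps the barrier shifts the same way, by +0.3 kcal/mol at one end and +1.1 kcal/mol at the other. This step's barrier by the rule is 23.2 kcal/mol plus 0.8 kcal/mol, which is 24.0 kcal/mol; in the conductor-like model of toluene the calculation finds 24.1 kcal/mol, so that 0.1 kcal/mol lies between the two, inside the margin; had nothing been added, 0.9 kcal/mol would lie between the two.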